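Seeing `C(C)(CNC(=O)[C@@H](NC([C@@H]1N[C@H]1[C@@]([NH2+:1]CCC)(OCC(F)(F)F)[O-:3])=O)CC(C)C)C.[nH:7]1cccc[c:8]1=[O:6]>>FC(CO[C@]([OH:3])([NH:1]CCC)[C@@H]1N[C@H]1C(N[C@@H](CC(C)C)C(=O)NCC(C)C)=O)(F)F.[OH:6][c:8]1[n:7]cccc1`, the forecaster thought first of the pyridone working at two sites: it would hand H7 from N7 to O3 while O6 would take H1 from N1. The step is a proton relay by way of 2-pyridone which converts a zwitterionic tetrahedral adduct into the neutral form.

What would fix the height of the barrier? The forecaster reasoned that the separated charges of the substrate would be poorly stabilised in the gas phase. Neutralising them should release far more energy than the change of tautomer in the pyridone would cost. A strongly downhill step should then have an early, low barrier. The forecaster assumed short, strong contacts in the reactant, with N7-H7 stretched by the alkoxide. Only a small motion of the heavy atoms should be needed.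

And what would the saddle point look like? The forecaster judged the alkoxide to be the driving force, so the transfer of H7 should be the more advanced. Pulling H7 away should leave the ring with pyridonate character. That should make O6 more basic and should draw H1 off N1. H1-O6 should then be well formed but long. N7-H7 should be stretched further because that transfer would be more advanced.

Each of these claims needs a number before it can be weighed. The neural network potential OrbMol v2 provided both energies and geometries. Barriers count from the reactant-side minimum, in gas-phase electronic energy; at the reactant end the molecules lie together as a single complex.

How do the two sides compare in energy? The computation gives a -3.8 kcal/mol reaction energy from one end of the path to the other, where the products stay together as one complex.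

How high is the saddle point? The step comes out with a barrier of 5.4 kcal/mol; the blind guess of 3.5 kcal/mol for the barrier lay 1.9 kcal/mol too low. One conformer and arrangement of the partners was followed, and a lower one is not ruled out.

Which bonds have to be examined next? O3-H7 and H1-O6 form, while N1-H1 and N7-H7 break. A sceptic wants two measures of each, and the first needs a definition. The Wiberg bond orders stem from GFN2-xTB.

On the nitrogen side the calculation assigns a bond order of 0.60 for N1-H1 at the transition state and a bond order of 0.38 for N7-H7. On the oxygen side it assigns a bond order of 0.49 for O3-H7 and a bond order of 0.28 for H1-O6. The carbon-oxygen bond of the pyridone shows a bond order of 1.35 for O6-C8.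

Do the distances say anything further? The geometry of the ammonium side has N1-H1 at 1.05 Å at the reactant end of the path and N1-H1 measuring 1.15 Å at the saddle. At the alkoxide oxygen the optimised structures have an O3-H7 distance of 1.16 Å at the saddle and O3-H7 measuring 0.99 Å at the end of the path.

Now the ring nitrogen, where a number was named in advance. The computed structures give N7-H7 of length 1.05 Å at the path's reactant end and N7-H7 measuring 1.33 Å in the transition state. The guess of 1.50 Å for N7-H7 lay 0.17 Å too long. N7-H7 in the transition structure, 1.33 Å, is longer than N1-H1, 1.15 Å.

One distance remains, the one at the pyridone oxygen. Here the calculation yields H1-O6 measuring 0.99 Å at the product end and H1-O6 measuring 1.37 Å in the transition structure. The guess of 1.38 Å for H1-O6 proved 0.01 Å too long. The potential imitates ωB97M-V in def2-TZVPD. To agree with DFT on similar steps, the energy of the saddle point was lowered by three tenths of a kcal/mol. Zero-point energy is missing from the electronic energies, while a hydrogen moves in this step.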